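Let us put the step on the board and read off the bonds to be made and broken: `[H]/[N:3]=[CH:6]/[N:7]=[CH2:5].C[CH3:9]>>C[CH2:9][CH2:5]/[N:7]=[CH:6]\[NH2:3]`. C5-C9 forms, joining a carbon of ethane to the methylene end of the other molecule. N3-H9 forms as well, and C9-H9 breaks, so the hydrogen H9 passes from C9 to N3. Along the chain, N3-C6 drops to a single bond, C6-N7 rises to a double bond, and C5-N7 drops to a single bond. The ethane carbon and its hydrogen therefore end up on opposite ends of a chain of four atoms.

The saddle point for this step is found at B3LYP-D3(BJ)/def2-SVP in the gas phase, and there the reacting atoms C5, N7, C6, N3, H9 and C9 form a ring of six atoms. The minima on both sides are optimised at that level too, and every other level on our board is a single point on those geometries. How high is this saddle point above the two separated molecules? And how far does that number differ from level to level?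

We need one convention on the board: energies are given in electronic energy at B3LYP-D3(BJ)/def2-SVP in the gas phase, unless something else is named, and a barrier is counted from the separated molecules.

We start with the shifts, and first with the dispersion term: at B3LYP-D3(BJ)/def2-SVP, in electronic energy, the D3(BJ) dispersion term lowers the barrier, counted from the separated molecules, by 5.0 kcal/mol. For the single point with another functional and another basis set, set against B3LYP-D3(BJ)/def2-SVP, M06-2X/def2-TZVP//B3LYP-D3(BJ)/def2-SVP raises the barrier, counted from the separated molecules, by 5.5 kcal/mol, both in electronic energy in the gas phase.

Now the heights themselves, in the same order. For the optimised saddle point and its minima, the calculation gives a 35.5 kcal/mol barrier in electronic energy above the separated molecules at B3LYP-D3(BJ)/def2-SVP in the gas phase. The first single point brings a 40.5 kcal/mol barrier in electronic energy above the separated molecules at B3LYP/def2-SVP//B3LYP-D3(BJ)/def2-SVP in the gas phase. And the second single point shows a 41.0 kcal/mol barrier in electronic energy above the separated molecules at M06-2X/def2-TZVP//B3LYP-D3(BJ)/def2-SVP in the gas phase.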